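The groups at the reacting atoms can be read straight off the drawing: `C=C[CH:9]=[C:2]=O.C1CO[CH:6]=[CH:1]C1>>C=C[C@@H:9]1[C:2](=O)[C@H:1]2CCCO[C@@H:6]12`. As drawn, from left to right, this step is a [2+2] cycloaddition of a ketene with an alkene to a cyclobutanone.

The left side has two molecules. The first, `C=C[CH:9]=[C:2]=O`, is a ketene with four carbons in a chain. The vinyl group sits on C9, one end of the double bond C9-C2, and C9 also carries one hydrogen. C2 carries the oxygen. The second, `[CH:1]1=[CH:6]OCCC1`, is a cyclic enol ether with a six-membered ring. Its double bond is C1-C6. The ring oxygen sits directly on C6, and a ring methylene group sits on C1; each of these two carbons also carries one hydrogen.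

The right side is one molecule, `C=C[C@@H:9]1[C:2](=O)[C@H:1]2CCCO[C@@H:6]12`. Two new bonds appear in it. C9-C6 forms, between the carbon with the vinyl group and the carbon with the ring oxygen. C2-C1 forms, between the carbonyl carbon and the carbon with the ring methylene group. C9-C2 drops to a single bond. C1-C6 drops to a single bond too. The product has a four-membered ring fused to a six-membered ring. The drawing marks three stereocentres in it, at C9, C1 and C6, and the left side has none.

Each reaction energy is the difference between the separate, relaxed molecules of the two sides: what the product side has, less what the reactant side has; the class is one in which two molecules become one; everything here is at B3LYP-D3(BJ)/def2-SVP in the gas phase, the geometries and harmonic frequencies too; free energies are for ideal gases at 298.15 K, each species at 1 atm. The correction of this step is +16.6 kcal/mol: its reaction energy is -19.4 kcal/mol in electronic energy and -2.8 kcal/mol in free energy. The entropy term alone comes to +14.0 kcal/mol: the product is one molecule where two moved and turned freely, and that motion is now vibration; the remaining +2.6 kcal/mol of the correction comes from zero-point energy and thermal enthalpy. For the 22,021 computed steps of whatever class in which two molecules become one, the largest with 28 non-hydrogen atoms, the median correction is +18.1 kcal/mol, four in five from +16.1 kcal/mol to +19.7 kcal/mol; for a similar step of a class not counted here: add 18.1 kcal/mol to its electronic reaction energy; margin 2.0 kcal/mol. That count is mostly of cycloadditions, though, and a whole class of any kind can lie outside its margin, often at about 15 kcal/mol. In this class by itself 85 steps are counted: a median correction of +17.1 kcal/mol, with four in five from +16.0 kcal/mol to +18.3 kcal/mol; this step lies inside that range. On a further step of the class the estimate of the reaction energy in free energy is its electronic reaction energy plus 17.1 kcal/mol, give or take 1.2 kcal/mol, as far as that range reaches from the median; the margins told here describe the correction's spread, not the reaction energy's accuracy. This step by the coarser rule: -1.3 kcal/mol, against -2.8 kcal/mol from the calculation, a gap of 1.5 kcal/mol, inside that rule's margin of 2.0 kcal/mol. The class's rule, worked likewise: -19.4 kcal/mol plus 17.1 kcal/mol gives -2.3 kcal/mol, 0.5 kcal/mol from the computed -2.8 kcal/mol, inside the class's margin of 1.2 kcal/mol; here the class's rule comes nearer.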